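The forecaster in this case could see the structures, the bonds that change, the level, the medium and what was asked; it could see no number of the calculation. The reaction as drawn is `N[O:6][C:2](N)=O.C[CH:8]=[CH2:1]>>C[CH:8]([O:6]N)[CH2:1][C:2](N)=O`. Partner A is `N[O:6][C:2](N)=O`, which bears C2 and O6, and partner B is `[CH2:1]=[CH:8]C`, which bears C1 and C8. In partner A, C2 carries an amino group and a carbonyl oxygen besides O6, and O6 carries a second amino group. In partner B, C8 bears the methyl group and is doubly bonded to the terminal carbon C1. Reading across the arrow, C1-C2 forms, C8-O6 forms and C2-O6 breaks, while C8-C1 drops to a single bond. The amino group on C2 remains with C2, and the one on O6 remains with O6, which ends up on C8. The reacting atoms C1, C2, O6 and C8 make a ring of four atoms at the transition state.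

The forecaster pictured a four-centre insertion of propene into the C2-O6 bond, all in one motion. The forecaster judged that this arrangement would force poor orbital overlap. It argued that a strong carbon-oxygen bond would be breaking while two new bonds were only partly formed, and it concluded that the transition state would be costly. From this the forecaster inferred a definite figure for the barrier. For the geometry it expected C2-O6 to be stretched but not yet broken, and it expected the forming C8-O6 to be still long. It thought that the bond being broken and the bonds being made would each stand about midway, and it concluded that the transition state would be central.

The height of the climb comes first. Unless something else is named, an energy here is an electronic energy at ωB97M-V/def2-TZVP on geometries from B3LYP-D3(BJ)/def2-SVP in the gas phase, and a barrier is counted from the separated molecules. Keeping the structures of the saddle point and of the minima on both sides as B3LYP-D3(BJ)/def2-SVP gave them, the barrier in electronic energy above the separated molecules in the gas phase is 51.7 kcal/mol at B3LYP-D3(BJ)/def2-SVP, 59.6 kcal/mol at M06-2X/def2-TZVP and 57.2 kcal/mol at ωB97M-V/def2-TZVP. The blind forecast of 48.0 kcal/mol for the barrier in electronic energy above the separated molecules at ωB97M-V/def2-TZVP//B3LYP-D3(BJ)/def2-SVP in the gas phase came out 9.2 kcal/mol too low. As to the course of the step, the path has a single stage.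

Next comes the geometry of the saddle point, where the ring of four atoms can be read bond by bond. The new carbon-carbon link shows C1-C2 measuring 1.91 Å at the transition state, then C1-C2 measuring 1.52 Å at the product end of the path. The new carbon-oxygen link comes out as C8-O6 measuring 2.03 Å at the transition state. The forecast of 2.05 Å for C8-O6 came out 0.02 Å too long, which counts as a hit. The bond being given up starts from C2-O6 measuring 1.36 Å at the reactant end of the path and reaches C2-O6 measuring 1.65 Å at the transition state. The forecast of 1.95 Å for C2-O6 came out 0.30 Å too long.

The frontier orbitals of the two partners are the next matter. The gap from the HOMO of partner A to the LUMO of partner B at B3LYP-D3(BJ)/def2-SVP, 7.9 eV, is smaller than the gap from the HOMO of partner B to the LUMO of partner A at B3LYP-D3(BJ)/def2-SVP, 8.3 eV. Charge between the partners follows, and its terms need a definition. By bond order is meant the Wiberg bond order in the IAO basis, by charge the IAO charge, at B3LYP-D3(BJ)/def2-SVP. Partner A has taken up 0.20 e of charge at the transition state, and partner B has given up 0.20 e of charge at the transition state. At the oxygen the calculation has O6 with a charge of -0.28 e at the reactant end of the path, then O6 with a charge of -0.36 e at the transition state. The internal carbon of partner B has C8 with a charge of -0.11 e at the reactant end of the path, then C8 with a charge of 0.06 e at the transition state.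

That leaves the question of how far each bond has travelled. The ring holds C1-C2 with a bond order of 0.49, C8-O6 with a bond order of 0.32 and C2-O6 with a bond order of 0.58. The former double bond of partner B keeps C8-C1 with a bond order of 1.34. At the transition state, C1-C2 is further along than C8-O6. On the scale of each bond's own change, C1-C2 has covered 50% of the way to its product bond order at the transition state, and C8-O6 has covered 33% of the way to its product bond order. For the bond being given up, C2-O6 has covered 44% of the way to its product bond order. On average the three forming and breaking bonds stand at 42% of their change in bond order, with a synchronicity of 0.89 at the transition state. The blind forecast that the transition state would be central holds: this is a central transition state.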